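`CCC[C:6](/[CH:8]=[CH:1]\[CH:9]=[CH2:2])=[CH:3]/[CH:5]=[CH2:4]`

When somebody quotes the barrier of this step, which number is it, and which other numbers could stand in its place?

The bond to make is C2-C4, in this step: `CCC[C:6](/[CH:8]=[CH:1]\[CH:9]=[CH2:2])=[CH:3]/[CH:5]=[CH2:4]>>CCC[C:6]1=[CH:8]/[CH:1]=[CH:9]\[CH2:2][CH2:4]/[CH:5]=[CH:3]\1`. C2-C9, C1-C8, C6-C3 and C5-C4 each drops to a single bond, and C9-C1, C8-C6 and C3-C5 each rises to a double bond. C2 and C4 are the two ends of the conjugated chain, so joining them closes a ring. The drawn product is an eight-membered ring that carries a propyl chain.

How high is the saddle point between these two ends? In which kind of energy is that height told? Does it move when the level of theory or the surroundings change? And where does the step end up?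

The step drawn here, read from left to right, is an 8 pi electrocyclic ring closure of an octatetraene. The barrier is counted from the lowest conformer of the tetraene; the reactant end of the computed path is a coiled form of the chain that lies above that conformer, so a height counted from that end is smaller and is not the barrier of the reaction.

We need a convention for any height: here the level is ωB97M-V/def2-TZVP//B3LYP-D3(BJ)/def2-SVP in the gas phase, energies are told in electronic energy and a barrier is measured from the reactant at its lowest located minimum, save where something else is named. The climb to the saddle point comes to a barrier of 17.6 kcal/mol above the reactant at its lowest located minimum, in electronic energy at ωB97M-V/def2-TZVP//B3LYP-D3(BJ)/def2-SVP in the gas phase.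

Now walk through the kinds of energy, one at a time. Zero-point energy is the next term, and with it the calculation has a barrier of 18.2 kcal/mol above the reactant at its lowest located minimum, in electronic energy with zero-point energy at ωB97M-V/def2-TZVP//B3LYP-D3(BJ)/def2-SVP in the gas phase. The thermal terms bring us to a barrier of 17.3 kcal/mol above the reactant at its lowest located minimum, in enthalpy at ωB97M-V/def2-TZVP//B3LYP-D3(BJ)/def2-SVP in the gas phase.

The height that enters a rate expression is the difference in thermodynamic potential at constant temperature and pressure between the saddle point and the reactant it is counted from. The harmonic treatment gives a barrier of 19.8 kcal/mol above the reactant at its lowest located minimum, in free energy (harmonic, 1 atm) at ωB97M-V/def2-TZVP//B3LYP-D3(BJ)/def2-SVP in the gas phase. Handling the low modes differently gives a barrier of 19.4 kcal/mol above the reactant at its lowest located minimum, in free energy (low modes after Grimme, 1 atm) at ωB97M-V/def2-TZVP//B3LYP-D3(BJ)/def2-SVP in the gas phase. The standard state is the remaining choice, and for the harmonic treatment it gives a barrier of 19.8 kcal/mol above the reactant at its lowest located minimum, in free energy (harmonic, 1 M) at ωB97M-V/def2-TZVP//B3LYP-D3(BJ)/def2-SVP in the gas phase. With the low modes handled as before, the value is a barrier of 19.4 kcal/mol above the reactant at its lowest located minimum, in free energy (low modes after Grimme, 1 M) at ωB97M-V/def2-TZVP//B3LYP-D3(BJ)/def2-SVP in the gas phase.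

Now hold the geometries fixed and change only the method, asking how far the same saddle point moves. With the saddle point and the minima on both sides kept as optimised at B3LYP-D3(BJ)/def2-SVP, the barrier in electronic energy above the reactant at its lowest located minimum in the gas phase comes to 12.0 kcal/mol at B3LYP-D3(BJ)/def2-SVP, 16.2 kcal/mol at M06-2X/6-311+G(d,p), 15.0 kcal/mol at M06-2X/6-31G(d), 16.7 kcal/mol at ωB97X-D/def2-TZVP and 17.6 kcal/mol at ωB97M-V/def2-TZVP.

Each of these can also be read against the level that made the geometries. With B3LYP-D3(BJ)/def2-SVP as the reference, M06-2X/6-31G(d)//B3LYP-D3(BJ)/def2-SVP gives a barrier, counted from the reactant at its lowest located minimum, that is 3.0 kcal/mol higher, in electronic energy in the gas phase. In the same way, with B3LYP-D3(BJ)/def2-SVP as the reference, M06-2X/6-311+G(d,p)//B3LYP-D3(BJ)/def2-SVP gives a barrier, counted from the reactant at its lowest located minimum, that is 4.2 kcal/mol higher, in electronic energy in the gas phase. Last of these, with B3LYP-D3(BJ)/def2-SVP as the reference, ωB97X-D/def2-TZVP//B3LYP-D3(BJ)/def2-SVP gives a barrier, counted from the reactant at its lowest located minimum, that is 4.7 kcal/mol higher, in electronic energy in the gas phase.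

One setting remains, the surroundings of the molecule. Going from the gas phase to a conductor-like polarizable continuum model of acetonitrile at B3LYP-D3(BJ)/def2-SVP, in electronic energy, moves the barrier, counted from the reactant at its lowest located minimum, by 0.3 kcal/mol: the two values count as about the same. Likewise, going from the gas phase to the SMD (solvation model based on density) continuum model of acetonitrile at B3LYP-D3(BJ)/def2-SVP, in electronic energy, moves the barrier, counted from the reactant at its lowest located minimum, by 0.4 kcal/mol: the two values count as about the same. For the other solvent, going from the gas phase to a conductor-like polarizable continuum model of toluene at B3LYP-D3(BJ)/def2-SVP, in electronic energy, moves the barrier, counted from the reactant at its lowest located minimum, by 0.2 kcal/mol: the two values count as about the same. With the second model, going from the gas phase to the SMD (solvation model based on density) continuum model of toluene at B3LYP-D3(BJ)/def2-SVP, in electronic energy, moves the barrier, counted from the reactant at its lowest located minimum, by 0.6 kcal/mol: the two values count as about the same.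

Finally, where does the step lead? The step shows a -22.1 kcal/mol reaction energy between the minima at the two ends of the path, in electronic energy at B3LYP-D3(BJ)/def2-SVP in the gas phase. The step has a -23.6 kcal/mol reaction energy between the minima at the two ends of the path, in electronic energy at ωB97M-V/def2-TZVP//B3LYP-D3(BJ)/def2-SVP in the gas phase.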